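Let us put the structures on the board: `CC[c:7]1[cH:3][cH:4][cH:9]o1` and `Br[c:7]1[cH:3][cH:4][cH:9]o1`, each facing `[CH2:5]=[C:6](Cl)C=O`. Both are five-membered rings with one oxygen, and they differ in one group: ethyl in one member, bromine in the other. That group stands on C7, and C7 is itself a reacting atom, bonded to the ring oxygen and to C3. On the partner, C5 is the methylene end, while C6 carries the chlorine and the aldehyde group. Two bonds form, C7-C5 and C9-C6, where C9 is the other ring carbon next to the oxygen. In the same step C3-C4 rises to a double bond, and C7-C3, C4-C9 and C5-C6 each drop to a single bond. So the varied group sits directly on an atom that gains a bond.

What would we say from the drawings alone? The forecaster pictured the ring as the electron-rich partner and the chlorinated aldehyde as a strongly electron-poor one. It reasoned that the ethyl group would push electron density into the ring and make it a better match for that partner. It reasoned that bromine would pull electron density out of the ring and that its lone-pair donation would be too weak to compensate. A bromine on the ring should therefore make a worse partner and bring a higher barrier. The forecaster expected the ethyl member to have the lower barrier, and it guessed a size for the gap.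

For the energies, unless something else is named, an energy here is an electronic energy at ωB97M-V/def2-TZVP on geometries from B3LYP-D3(BJ)/def2-SVP in the gas phase, and a barrier is counted from the separated molecules. The blind forecast that the ethyl member would have the lower barrier holds: the barrier in electronic energy above the separated molecules at ωB97M-V/def2-TZVP//B3LYP-D3(BJ)/def2-SVP in the gas phase for the bromo member, 17.3 kcal/mol, is higher than that for the ethyl member, 16.1 kcal/mol. On the size of the gap, the blind forecast of 2.0 kcal/mol for the gap by which the ethyl member would lie below the other, both barriers taken in electronic energy above the separated molecules at ωB97M-V/def2-TZVP//B3LYP-D3(BJ)/def2-SVP in the gas phase, came out 0.8 kcal/mol too large, which counts as a hit. In the calculation itself, the barrier in electronic energy above the separated molecules at ωB97M-V/def2-TZVP//B3LYP-D3(BJ)/def2-SVP in the gas phase of the bromo member lies 1.2 kcal/mol above that of the ethyl member.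

Now we turn to each transition state and take the new bonds one at a time: C7-C5 at the carbon that carries the group, then C9-C6 across the ring oxygen. Bond orders are Wiberg bond orders in the IAO basis, at B3LYP-D3(BJ)/def2-SVP. Bond by bond, at the transition state of the ethyl member, C9-C6 is less advanced than C7-C5, and at the transition state of the bromo member, C7-C5 is further along than C9-C6. Placing the two members next to each other, the two members are about the same in the mean share of their change in bond order that the two forming bonds have made, the share of its change in bond order that C7-C5 has made, the share of its change in bond order that C9-C6 has made and the synchronicity, all at the transition state. The transition state is central in both members.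

The step ends at the bridged product, with the oxygen spanning C7 and C9: `CC[C@]12C=C[C@H](O1)[C@@](Cl)(C=O)C2` for the ethyl member and `O=C[C@]1(Cl)C[C@]2(Br)C=C[C@H]1O2` for the bromo member. For the whole step, the reaction energy in electronic energy between the separate, relaxed molecules of the two sides at ωB97M-V/def2-TZVP//B3LYP-D3(BJ)/def2-SVP in the gas phase for the ethyl member, -14.1 kcal/mol, is higher than that for the bromo member, -15.7 kcal/mol. We close with the barriers once again, where the barrier in electronic energy above the separated molecules at B3LYP-D3(BJ)/def2-SVP in the gas phase for the bromo member, 12.3 kcal/mol, is higher than that for the ethyl member, 11.1 kcal/mol.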